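The bonds to be made in `C/[N+:2]([CH2-:9])=[CH:7]\C#N.Cl[C:3]#[CH:1]>>C[N:2]1[CH2:9][CH:1]=[C:3](Cl)[C@@H:7]1C#N` are C7-C3 and C9-C1, and no bond has to break. C3-C1 is a triple bond on the left of the arrow and a double bond on the right, while C9-N2 is drawn as a single bond on both sides. Take the partner `[CH2-:9]/[N+:2](C)=[CH:7]/C#N` atom by atom. N2 bears a methyl group and the formal positive charge, and it stands between two carbons. C9 is a methylene end with the formal negative charge, joined to N2 by a single bond. C7 bears one hydrogen and the cyano group, and a double bond joins it to N2. The chain C9, N2, C7 has two carbon ends, and these are the atoms that take up the new bonds.

The other partner, `[CH:1]#[C:3]Cl`, is an alkyne: C3 bears the chlorine, C1 the hydrogen. Its two carbons can meet those two ends in two ways, and the reaction as drawn pairs them one way: the chlorine-bearing C3 goes to the cyano-bearing C7, and the hydrogen-bearing C1 goes to the methylene end C9.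

The product `C[N:2]1[CH2:9][CH:1]=[C:3](Cl)[C@@H:7]1C#N` has a five-membered ring, with N2, C9, C1, C3 and C7 in that order around it. Both formal charges are gone: N2 has three single bonds, to the methyl group, to C9 and to C7. C1 and C3 are the two alkene carbons of the ring, with the chlorine still on C3. C9 is a methylene group between N2 and C1. C7 has four different substituents, the hydrogen, the cyano group, N2 and C3, and it is the one stereocentre of the product.

One question is left that the drawing cannot answer: how high the barrier of this step stands.

Energies are electronic, at B3LYP-D3(BJ)/def2-SVP; the barrier is counted from the complex of the two partners; each number in a solvent rests on single points at the gas-phase geometries and is set against the gas phase; 0.5 kcal/mol or less counts as about the same. The calculation finds a barrier of 5.3 kcal/mol in the gas phase. For acetonitrile, the conductor-like model raises the barrier by 0.9 kcal/mol; SMD raises it by 0.4 kcal/mol: the second counts as about the same as in the gas phase. For toluene, the conductor-like model raises the barrier by 0.4 kcal/mol; SMD raises it by 0.1 kcal/mol: both count as about the same as in the gas phase. Between the two solvents in the conductor-like model the barrier differs by 0.5 kcal/mol, which counts as about the same. The charges are IAO charges. The labelled atoms are C9, N2 and C7 of the one partner and C3 and C1 of the other; at them C7-C3 and C9-C1 form, and C3-C1 is a triple bond in the reactant and a double bond in the product. At the transition state the labelled atoms bear 0.11 e less charge, signs aside, than at the reactant end of the path. Of every 100 steps computed alike whose labelled atoms bear over 0.10 e less charge, signs aside, at the transition state, acetonitrile in the conductor-like model lowers the barrier in 31, leaves it about the same in 35 and raises it in 34: this step is one of the 34 with the higher barrier; in SMD acetonitrile leaves this step's barrier about the same.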